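Which groups sit on the reacting atoms of `C=[C:5](/[N:8]=[CH:1]/N)[O:2]C>>C=[C:5]=[N:8][CH:1](N)[O:2]C`? In the reactant, C5 carries a methoxy group through O2 and a methylene end through a double bond. C1 carries an amino group and one hydrogen. N8 links the two carbons, by a single bond to C5 and by a double bond to C1.

The class of this step gathers steps that start from one molecule, drawn from a public data set and recomputed at one level, in each of which, as here, a carbon-oxygen bond forms, a carbon-oxygen bond breaks, a carbon-nitrogen single bond becomes a double bond and a carbon-nitrogen double bond becomes a single bond. Membership goes by the changing bonds and by which of them share an atom, not by what else the molecule bears; the largest member has 9 non-hydrogen atoms.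

What kind of molecule is the reactant? It is one open-chain molecule whose backbone runs from the methylene carbon through C5 and N8 to C1 and ends at the amino nitrogen. Its two double bonds stand on either side of the C5-N8 single bond, and the methoxy group is a branch on that backbone.

Which bonds change, and between which atoms? O2 is bonded to C5 in the reactant and to C1 in the product: C5-O2 breaks and the new bond C1-O2 forms. Between the same two carbons and N8, C1-N8 drops to a single bond and C5-N8 rises to a double bond.

What ring belongs to the step? At the saddle point, C1, O2, C5 and N8 form a ring of four atoms.

What is new in the product? C5 now bears two double bonds, one to the methylene carbon and one to N8, and nothing else. C1 now bears four single bonds: to O2, to N8, to the amino nitrogen and to its hydrogen.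

The two barriers told here count from the minimum at the reactant end of the path; in this class one molecule passes through the saddle point; all at B3LYP-D3(BJ)/def2-SVP, geometries and harmonic frequencies too, as an ideal gas at 298.15 K and 1 atm. Zero-point energy, thermal enthalpy and entropy all change on the way up; the first two changes, and minus the temperature times the third, make the electronic barrier a free energy of activation. The electronic barrier of this step, 61.5 kcal/mol, becomes 59.7 kcal/mol in free energy: the correction amounts to -1.8 kcal/mol. Among 66 steps of this class the correction runs from -2.9 kcal/mol to -0.5 kcal/mol in four cases of five, with -1.5 kcal/mol as its median; the step told here lies inside that range. On a further step of the class take 1.5 kcal/mol off the electronic barrier and keep a margin of 1.4 kcal/mol: that held in at least four of five counted steps. Applied here the rule yields 60.0 kcal/mol, the calculation 59.7 kcal/mol; that leaves 0.3 kcal/mol, which is inside the margin.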